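In `C/[N:5]=[N+:2](/[NH-:7])[CH:8]=O>>C/[N:5]=[N:2]/[NH:7][CH:8]=O`, N7-C8 forms. C8-N2 breaks. What is called its class here: steps of two public data sets, computed anew, whose bonds form, break and change in order between the same elements and in the same pattern as this one's.

The reactant is a small open chain with a branch at N2, and reading the drawing starts there. N2 carries three neighbours: N5 through a double bond, and N7 and C8 through single bonds. N2 bears a formal positive charge and N7 bears a formal negative charge. These two charges stand on adjacent atoms, and the molecule as a whole carries no net charge. N7 is a terminal nitrogen with one hydrogen on it and N2 as its one other neighbour. C8 is the carbon of a formyl group: it bears one hydrogen and a double bond to an oxygen, and N2 is what ties it to the rest of the molecule. N5 carries the methyl group, which stands away from the reacting atoms, one bond beyond N2-N5.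

So N7 and C8 both sit on N2 in the reactant, and the step hands the formyl group across from N2 to its neighbour N7. C8 keeps its hydrogen and its oxygen, N7 keeps its hydrogen, and N2 and N7 stay bonded to each other. N2-N5 is drawn as a double bond on both sides. What is new in the product is the N7-C8 bond, which makes an amide unit at N7, and an unbranched chain of three nitrogens with the methyl group at one end and the formyl group at the other. N2 now has two neighbours, and both formal charges are gone.

On geometries from B3LYP-D3(BJ)/def2-SVP throughout: electronic energies in the gas phase, with barriers from the minimum at the reactant end of the path. At M06-2X/def2-TZVP this step's barrier is 18.1 kcal/mol, at ωB97M-V/def2-TZVP 18.3 kcal/mol: a move by +0.2 kcal/mol. That move has a median of -0.1 kcal/mol in its class (59 steps computed alike) and runs from -1.8 kcal/mol to +0.6 kcal/mol in eight of ten: this step lies inside that span. A small median move, -0.1 kcal/mol: what counts on a next step of this class computed alike is the allowance, 1.7 kcal/mol around the barrier at M06-2X/def2-TZVP with the median added: it held in eight of ten or more of these steps. This step's own sum, 18.0 kcal/mol, misses its barrier at ωB97M-V/def2-TZVP by 0.3 kcal/mol: within the allowance; taken as it is, the barrier at M06-2X/def2-TZVP misses that at ωB97M-V/def2-TZVP by 0.2 kcal/mol; this step is itself among the 59 steps counted.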